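How high is the barrier for this ring to come apart, and what does its transition state look like?

Start with what a forecaster could see: the structures, the bonds that change, the level, the medium and the question asked. It saw no number of the calculation, so every energy and every length was still closed to it. You can stand where it stood, since the reaction as drawn is all you need: `O=[c:8]1[o:6][c:2](-c2cccc(-c3ccc(Br)cc3)c2)[n:3][s:4]1>>O=[C:8]=[O:6].Brc1ccc(-c2cccc([C:2]#[N+:3][S-:4])c2)cc1`

As drawn, from left to right, this step is a loss of carbon dioxide from a 1,3,4-oxathiazol-2-one to a nitrile sulfide.

Read the left side atom by atom. A five-membered ring runs through C8, O6, C2, N3 and S4 and back to C8. C8 carries the exocyclic carbonyl oxygen. C2 carries a phenyl ring, and that ring bears a para-bromophenyl group at its meta position. On the right side, C8 and O6 leave with the carbonyl oxygen as carbon dioxide. C2, N3 and S4 stay on the aryl group as a chain with a triple bond between C2 and N3 and formal charges on N3 and S4. So C2-O6 breaks and S4-C8 breaks, and C8-O6 rises to a double bond.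

Now follow the forecaster's thinking. The forecaster reasoned that the gain of two stable fragments would work against the loss of two ring bonds, though it was mistaken to count the reactive, short-lived nitrile sulfide as stable. It expected the aryl group on C2 to spread the positive character gathering on the C2-N3 unit, and it judged that this would lower the barrier somewhat. The forecaster concluded with one figure for the barrier in free energy.

Then it looked at the two breaking bonds. The forecaster pictured sulfur as large and polarizable. It argued that S4-C8 would be weak and long from the outset, so it expected that bond to be stretched the further at the transition state. It expected the ring oxygen of C2-O6 to be engaged in ester-like conjugation. The forecaster guessed one length for each of the two bonds.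

Last came the look of the transition state. The forecaster judged that both bonds would be substantially broken while the fragments would be not yet fully formed, so it expected a central transition state.

Now let us open the calculation, beginning with how its energies are counted: unless something else is named, an energy here is a free energy (low modes after Grimme, 1 atm) at ωB97M-V/def2-TZVP on geometries from B3LYP-D3(BJ)/def2-SVP in the gas phase, and a barrier is counted from the reactant at its lowest located minimum. For the ring on the left, the calculation arrives at a barrier in free energy (low modes after Grimme, 1 atm) above the reactant at its lowest located minimum at ωB97M-V/def2-TZVP//B3LYP-D3(BJ)/def2-SVP in the gas phase that comes to 38.9 kcal/mol. The blind forecast of 31.0 kcal/mol for the barrier in free energy (low modes after Grimme, 1 atm) above the reactant at its lowest located minimum at ωB97M-V/def2-TZVP//B3LYP-D3(BJ)/def2-SVP in the gas phase lies 7.9 kcal/mol under the calculated value.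

The equation as a whole comes with a 7.8 kcal/mol reaction energy in free energy (low modes after Grimme, 1 atm) between the separate, relaxed molecules of the two sides at ωB97M-V/def2-TZVP//B3LYP-D3(BJ)/def2-SVP in the gas phase. The path has a single stage.

Take the two breaking bonds one at a time. Two points mark the carbon-oxygen bond: C2-O6 at 1.37 Å at the reactant end of the path and C2-O6 at 2.05 Å at the transition state. The forecast of 1.98 Å for C2-O6 is 0.07 Å shorter than the calculated value and counts as a hit.

The sulfur-carbon bond has its own two points: S4-C8 at 1.79 Å at the reactant end of the path and S4-C8 at 2.20 Å at the transition state. For this bond, the forecast of 2.40 Å for S4-C8 is 0.20 Å longer than the calculated value.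

Lengths give one view, and the electrons give the next. Bond orders are Wiberg bond orders in the IAO basis and charges are IAO charges, at B3LYP-D3(BJ)/def2-SVP. The two breaking bonds stand at C2-O6 with a bond order of 0.27 at the transition state and S4-C8 with a bond order of 0.52. On the other side of the ledger stand C2-N3 with a bond order of 2.22 and C8-O6 with a bond order of 1.55.

The charges are best read in pairs. For sulfur the pair is 0.35 e on S4 at the reactant end of the path and 0.11 e on S4 at the transition state. For the carbonyl carbon it is 0.37 e on C8 at the reactant end of the path and 0.52 e on C8 at the transition state. For the ring oxygen it is -0.30 e on O6 at the reactant end of the path and -0.43 e on O6 at the transition state.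

That leaves the question of how far the bonds have come. C2-O6 has made 74% of its change in bond order, and S4-C8 has made 50% of its change in bond order. At the transition state, C2-O6 is further along than S4-C8. It has also lengthened more, so the guess that S4-C8 would be stretched the further does not hold. The two breaking bonds have made 62% of their change in bond order on average at the transition state, alongside a synchronicity of 0.81 at the transition state. The blind forecast that the transition state would be central does not hold: this is a late transition state.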